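Bonds to make and break, reading `C/[CH:1]=[N+:2]1\CCC(=O)[N-:6]1.C[N:5]=[CH2:9]>>C[C@H:1]1[N:2]2CCC(=O)[N:6]2[CH2:9][N:5]1C`: C1-N5 forms and N6-C9 forms, while C1-N2 drops to a single bond and N5-C9 drops to a single bond. C1 bears a methyl group and is double-bonded to N2, the positively charged ring atom. N6, the negatively charged ring atom, is bonded to N2 and to the carbonyl carbon. In the partner, N5 bears a methyl group and is double-bonded to the methylene end C9.

As drawn, from left to right, this step is a 1,3-dipolar cycloaddition of an azomethine imine to an imine.

The saddle point in question is the exo one. How high is it? And which number do I mean by that: how far does the answer move with the kind of energy, and how far with the method, when the structures stay put?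

Convention for these notes: unless the sentence names something else, read every energy as electronic energy at ωB97M-V/def2-TZVP on geometries from B3LYP-D3(BJ)/def2-SVP in the gas phase and every barrier as measured from the separated molecules.

On that footing, the step has a barrier that comes to 6.8 kcal/mol above the separated molecules, in electronic energy at ωB97M-V/def2-TZVP//B3LYP-D3(BJ)/def2-SVP in the gas phase. With zero-point energy included, the same saddle point has a barrier that comes to 9.2 kcal/mol above the separated molecules, in electronic energy with zero-point energy at ωB97M-V/def2-TZVP//B3LYP-D3(BJ)/def2-SVP in the gas phase. Enthalpy gives a barrier that comes to 8.2 kcal/mol above the separated molecules, in enthalpy at ωB97M-V/def2-TZVP//B3LYP-D3(BJ)/def2-SVP in the gas phase. Free energy comes next, with a barrier that comes to 22.4 kcal/mol above the separated molecules, in free energy (harmonic, 1 atm) at ωB97M-V/def2-TZVP//B3LYP-D3(BJ)/def2-SVP in the gas phase. Seen from the method that made the geometries, at B3LYP-D3(BJ)/def2-SVP in the gas phase, free energy (harmonic, 1 atm) in place of electronic energy raises the barrier, counted from the separated molecules, by 15.6 kcal/mol.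

The treatment of low modes after Grimme places each vibration's entropy between that of a harmonic oscillator and that of a free rotor, the softer the vibration the closer to the rotor, while zero-point energy and enthalpy stay harmonic. This treatment gives a barrier that comes to 22.3 kcal/mol above the separated molecules, in free energy (low modes after Grimme, 1 atm) at ωB97M-V/def2-TZVP//B3LYP-D3(BJ)/def2-SVP in the gas phase.

The standard state is the remaining choice. The harmonic treatment then gives a barrier that comes to 20.5 kcal/mol above the separated molecules, in free energy (harmonic, 1 M) at ωB97M-V/def2-TZVP//B3LYP-D3(BJ)/def2-SVP in the gas phase. The low-mode treatment gives a barrier that comes to 20.4 kcal/mol above the separated molecules, in free energy (low modes after Grimme, 1 M) at ωB97M-V/def2-TZVP//B3LYP-D3(BJ)/def2-SVP in the gas phase.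

Now back to electronic energy, to compare methods on fixed structures. Keeping the structures of the saddle point and of the minima on both sides as B3LYP-D3(BJ)/def2-SVP gave them, the barrier in electronic energy above the separated molecules in the gas phase is 4.1 kcal/mol at B3LYP-D3(BJ)/def2-SVP, 4.5 kcal/mol at M06-2X/6-31G(d), 2.0 kcal/mol at PBE0-D3(BJ)/def2-SVP, 9.1 kcal/mol at ωB97X-D/def2-TZVP and 6.8 kcal/mol at ωB97M-V/def2-TZVP.

Pair by pair, set against B3LYP-D3(BJ)/def2-SVP, M06-2X/6-31G(d)//B3LYP-D3(BJ)/def2-SVP moves the barrier, counted from the separated molecules, by 0.4 kcal/mol: the two values count as about the same; both barriers are in electronic energy in the gas phase. In the next pair, set against B3LYP-D3(BJ)/def2-SVP, PBE0-D3(BJ)/def2-SVP//B3LYP-D3(BJ)/def2-SVP lowers the barrier, counted from the separated molecules, by 2.1 kcal/mol; both barriers are in electronic energy in the gas phase. In the remaining pair, set against B3LYP-D3(BJ)/def2-SVP, ωB97X-D/def2-TZVP//B3LYP-D3(BJ)/def2-SVP raises the barrier, counted from the separated molecules, by 5.0 kcal/mol; both barriers are in electronic energy in the gas phase.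

Where does the step lead? The step has a reaction energy that comes to -29.0 kcal/mol between the minima at the two ends of the path, in electronic energy at ωB97M-V/def2-TZVP//B3LYP-D3(BJ)/def2-SVP in the gas phase. It also has a reaction energy that comes to -24.4 kcal/mol between the minima at the two ends of the path, in electronic energy at B3LYP-D3(BJ)/def2-SVP in the gas phase.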